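The forecaster's first thought on seeing the structures was that methane would be a poor partner for this dipole. The two reactants are `C[CH-]/[NH+]=N/O` and methane, and the labelled reaction reads `C[CH-:5]/[NH+:1]=[N:9]/O.[CH4:2]>>C[CH:5]([NH:1][NH:9]O)[CH3:2]`. As drawn, C5 carries the formal negative charge, N1 the formal positive one, and N9 bears the hydroxyl group. On the product side there is one molecule, `C[CH:5]([CH3:2])[NH:1][NH:9]O`. Between the drawn reactants and the drawn product, C5-C2 forms, N9-H2 forms, and C2-H2 breaks. The reacting atoms C5, N1, N9, H2 and C2 make up a ring of five atoms at the transition state.

The forecaster reasoned that the carbon-hydrogen bond of methane is strong, nonpolar and not acidic, and that methane offers no pi system to take up electron density. It expected a high barrier on those grounds. The forecaster thought the dipole itself fairly reactive, since only a methyl group on C5 would stabilise it, and it reasoned that the hydroxyl group on N9 would add lone-pair repulsion. Weighing the poor partner against the reactive dipole, the forecaster guessed a barrier in the lower part of the range that it thought usual for insertions of this kind into methane.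

On geometry, the forecaster pictured H2 as the light and mobile atom that would have to bridge between C2 and N9. It expected the new bond from N9 to H2 to be stretched beyond a normal bond of its kind. The forecaster reasoned that the methyl group would have to tilt its developing orbital toward C5, and it expected C2 to stand far from C5 at the transition state.

On the position of the transition state, the forecaster argued that a strongly energy-releasing step should have an early one, though it thought the required breaking at C2 and H2 would speak the other way. Setting the long carbon-carbon distance beside the bridging hydrogen, the forecaster concluded that the transition state would be early.

The RGD1 data set reports no path followed from this saddle point at a DFT level; it assigned the saddle point to this reaction with a trained classifier. The saddle point and the energies are the set's: electronic energies at B3LYP-D3/TZVP in the gas phase, each side as the set optimised it, each molecule on its own. Ours, at B3LYP-D3(BJ)/def2-SVP on the set's geometries, are the bond orders (Wiberg, IAO basis) and the IAO charges.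

The carbon-carbon contact comes up as the opening question of geometry, and the optimised saddle point has C5-C2 measuring 2.41 Å at the transition state. On that distance, the forecast of 2.40 Å for C5-C2 came out 0.01 Å too short, which counts as a hit. The bridging hydrogen is next: the same structure shows N9-H2 measuring 1.25 Å and C2-H2 measuring 1.46 Å. The forecast of 1.35 Å for N9-H2 came out 0.10 Å too long, which counts as a hit.

The bond orders say what these distances amount to. For the two new bonds, the bond order of N9-H2 at the transition state, 0.52, is larger than that of C5-C2, 0.36. The methane bond that is given up keeps a bond order of 0.41 for C2-H2 at the transition state. Inside the dipole, the analysis assigns a bond order of 1.36 for C5-N1 and a bond order of 1.08 for N9-N1.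

Set against each bond's whole change between reactant and product, C5-C2 has made 37% of its change in bond order, and N9-H2 has made 58% of its change in bond order. For the bond of methane, C2-H2 has made 58% of its change in bond order. In the comparison of the two new bonds, at the transition state, N9-H2 is further along than C5-C2. Over all of them, the three forming and breaking bonds have made 51% of their change in bond order on average at the transition state. As to where that places the saddle point, the blind forecast that the transition state would be early does not hold: the saddle point is central.

Now the energies. The balance between the two sides comes out as a reaction energy of -30.9 kcal/mol. For the way back, the calculation has a reverse barrier above the product that comes to 71.6 kcal/mol. In the forward direction the saddle point stands at a barrier of 40.7 kcal/mol above the separate reactants. Concerning this climb, the blind forecast of 40.0 kcal/mol for the barrier came out 0.7 kcal/mol too low, which counts as a hit.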